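I read the drawing first: `C(c1oc(cc1)[N+]([O-])=O)[N:1]1CCC(CC1)c1ccccc1.[Br:4][CH2:8]C=C>>C=C[CH2:8][N@+:1]1(Cc2ccc([N+](=O)[O-])o2)CC[C@H](c2ccccc2)CC1.[Br-:4]`. N1 is a neutral ring nitrogen with three carbons on it: two ring methylenes and a methylene that links it to a furan ring bearing a nitro group. The piperidine ring of the substrate also carries a phenyl group. C8 is a methylene with Br4 on one side and a vinyl group on the other. In the product N1 has four carbons on it and a formal positive charge, and Br4 stands alone as bromide. N1-C8 forms and C8-Br4 breaks.

In kind, the step is a halide displacement at carbon by a tertiary amine.

What I want to know is how high the barrier is. But which number do I quote? Does it stay put when the kind of energy changes, and when the count begins somewhere else?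

For a first number, the scale is gas-phase electronic energy, from the separated molecules, except where stated. Both energies and geometries come from a neural network potential named OrbMol v2. Read that way, this step has a barrier that comes to 23.5 kcal/mol above the isolated molecules, in electronic energy. The path was traced from a single starting conformer.

The next kind of energy I care about is free energy, and here the soft vibrations get special care. In the treatment of low modes after Grimme, each vibration's entropy lies between that of a harmonic oscillator and that of a free rotor, closer to the rotor the softer the vibration, while zero-point energy and enthalpy stay harmonic. Free energy (Grimme's treatment of low modes, at 298 K and 1 atm) instead of electronic energy raises the barrier from the isolated molecules by 15.2 kcal/mol. That leaves the step with a barrier that comes to 38.7 kcal/mol above the isolated molecules, in free energy.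

Where does the count begin? The substrate and the allyl bromide offer two zeros, one with the molecules apart and one with them held as a pair. The electronic barrier is 4.5 kcal/mol higher from the partners' complex than from the separate molecules. The same saddle point has a barrier that comes to 28.0 kcal/mol above the complex of the two partners, in electronic energy. Beside it stands a barrier that comes to 30.9 kcal/mol above the two partners' complex, in free energy. The potential was trained to match ωB97M-V/def2-TZVPD.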